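Could you walk me through `C[C:4]1=[C:7](Br)[CH2:8][C:3](=O)[O:1][CH2:5]1>>C[C:4]([C:7](Br)=[CH2:8])=[CH2:5].O=[C:3]=[O:1]`: how high is its barrier, and what does its transition state look like?

The forecaster pictured a cyclic shift of six electrons on seeing these structures, with carbon dioxide expelled and a conjugated diene left behind. The step drawn here, read from left to right, is a retro-hetero-Diels-Alder loss of carbon dioxide from a 3,6-dihydro-2-pyranone to a diene.

Let us read the drawing slowly, atom by atom. The ring has six atoms: C4, C7, C8, C3, O1 and C5. C4 carries the methyl group and C7 carries the bromine, and these two carbons share the ring double bond. C8 is a methylene between C7 and the carbonyl carbon C3. O1 joins C3 to the second methylene, C5, and C5 closes the ring back to C4. Now compare the two sides of the reaction. C8-C3 breaks and C5-O1 breaks, so the ring opens in two places. C8-C7 rises to a double bond, C4-C5 rises to a double bond, and C7-C4 drops to a single bond. O1-C3 rises to a double bond, and C3 leaves with its two oxygens as carbon dioxide. What stays behind is the chain C5, C4, C7, C8, with the methyl group on C4 and the bromine on C7.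

Now comes the reasoning of someone with only these structures in hand. The forecaster reasoned that the great stability of carbon dioxide and the gain of a conjugated diene would drive the step. It reasoned that two strong ring bonds would still have to stretch before the new bonds had formed, and it expected that stretching to be the costly part. The forecaster thought the methyl group and the bromine would stabilise the forming diene and would take something off the climb compared with the parent ring. The forecaster concluded with one figure for the barrier. The forecaster assumed that both ring bonds would be clearly stretched at the top of the climb, and it guessed a separate distance for each. It judged that the transition state would be best called central.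

With those expectations set down, we can open the calculation. Every energy below rests on one convention: what follows is electronic energy at PBE0-D3(BJ)/def2-TZVP on geometries from B3LYP-D3(BJ)/def2-SVP in the gas phase wherever nothing else is named, with each barrier counted from the minimum at the reactant end of the path. Start with the height of the climb. Keeping the structures of the saddle point and of the minima on both sides as B3LYP-D3(BJ)/def2-SVP gave them, the barrier in electronic energy above the minimum at the reactant end of the path in the gas phase is 41.3 kcal/mol at B3LYP-D3(BJ)/def2-SVP, 40.5 kcal/mol at B3LYP-D3(BJ)/6-31G(d), 50.3 kcal/mol at M06-2X/6-31G(d), 46.2 kcal/mol at ωB97X-D/def2-TZVP and 44.2 kcal/mol at PBE0-D3(BJ)/def2-TZVP. The blind forecast of 33.0 kcal/mol for the barrier in electronic energy above the minimum at the reactant end of the path at PBE0-D3(BJ)/def2-TZVP//B3LYP-D3(BJ)/def2-SVP in the gas phase was 11.2 kcal/mol too low. Beside that climb stands a reaction energy of 5.6 kcal/mol in electronic energy between the minima at the two ends of the path at PBE0-D3(BJ)/def2-TZVP//B3LYP-D3(BJ)/def2-SVP in the gas phase.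

Next, put a continuum around the molecule. Going from the gas phase to a conductor-like polarizable continuum model of acetonitrile at B3LYP-D3(BJ)/def2-SVP, in electronic energy, lowers the barrier, counted from the reactant at its lowest located minimum, by 2.5 kcal/mol. For comparison, going from the gas phase to a conductor-like polarizable continuum model of toluene at B3LYP-D3(BJ)/def2-SVP, in electronic energy, lowers the barrier, counted from the reactant at its lowest located minimum, by 1.2 kcal/mol.

Now leave the energies and look at the geometry, one breaking bond at a time. In the optimised structures we meet C8-C3 at 1.52 Å at the reactant end of the path and C8-C3 at 1.76 Å at the transition state. The forecast of 2.25 Å for C8-C3 was 0.49 Å too long. The carbon-oxygen partner shows C5-O1 at 1.42 Å at the reactant end of the path and C5-O1 at 2.20 Å at the transition state. The forecast of 2.15 Å for C5-O1 was 0.05 Å too short, which counts as a hit.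

To compare bonds of different kinds we need a common scale: charges are IAO charges and bond orders are Wiberg bond orders in the IAO basis, at B3LYP-D3(BJ)/def2-SVP. Take the two bonds that break. The bond order of C5-O1 at the transition state, 0.27, is smaller than that of C8-C3, 0.62. The two new double bonds of the diene stand at C8-C7 with a bond order of 1.28 at the transition state and C4-C5 with a bond order of 1.49. Inside the leaving carbon dioxide we read O1-C3 with a bond order of 1.51, and the old ring double bond shows C7-C4 with a bond order of 1.35.

The charges on the breaking carbon-oxygen bond deserve the same care. On the oxygen side we have a charge of -0.32 e on O1 at the reactant end of the path and a charge of -0.43 e on O1 at the transition state. On the carbon side we have a charge of -0.04 e on C5 at the reactant end of the path and a charge of -0.11 e on C5 at the transition state.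

That leaves the shape of the event. How does it unfold? The path runs in one stage, and along the path C5-O1 changes before C8-C3. Progress can be given a figure for each bond: C8-C3 stands at 35% of its change in bond order at the transition state, and C5-O1 stands at 71% of its change in bond order. The two breaking bonds have made 53% of their change in bond order on average, with a synchronicity of 0.66 at the transition state. The blind forecast that the transition state would be central holds: the transition state is central.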